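`[CH:9]#[N+:1][S-:7].CCO[CH:8]=[C:4](C)C>>CCO[C@@H:8]1[S:7][N:1]=[CH:9][C:4]1(C)C`

`C[C:9]#[N+:1][S-:7].CCO[CH:8]=[C:4](C)C>>CCO[C@@H:8]1[S:7][N:1]=[C:9](C)[C:4]1(C)C`

The pair shown is made of two reactions of a single class: from left to right as drawn, a 1,3-dipolar cycloaddition of a nitrile sulfide to an alkene each time.

Both reactions have the same alkene on the left-hand side, `CCO[CH:8]=[C:4](C)C`: C8 carries an ethoxy group, C4 carries two methyl groups, and a double bond joins C4 and C8. Beside it stands a nitrile sulfide, an open chain of three atoms with C9 at one end, N1 in the middle and S7 at the other end; C9 and N1 share a triple bond, N1 carries a positive charge and S7 a negative one. In the hydrogen member this partner is `[CH:9]#[N+:1][S-:7]`, in the methyl member `C[C:9]#[N+:1][S-:7]`. Each right-hand side is a single molecule, `CCO[C@@H:8]1[S:7][N:1]=[CH:9][C:4]1(C)C` for the hydrogen member and `CCO[C@@H:8]1[S:7][N:1]=[C:9](C)[C:4]1(C)C` for the methyl member, with a five-membered ring of C8, S7, N1, C9 and C4 and no formal charges. The ring has two bonds that the left-hand side lacks: C9-C4 and S7-C8. C4-C8 drops to a single bond, and the link between C9 and N1 is a double bond on this side. The one changed group sits on C9: a hydrogen atom in the hydrogen member, a methyl group in the methyl member. C9 is an atom whose bonds change, so the group stands directly on one of them, on the left-hand side at the end of the chain and on the right-hand side on a ring atom bonded to N1 and C4.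

Only the level changes; the reaction energies stay electronic and in the gas phase; reaction energies are ranked with their signs, the more negative being the lower, and not ranked at 1.0 kcal/mol or less apart; right-hand side less left-hand side, taken between the separate, relaxed molecules of the two sides: that is either member's reaction energy; the four numbers rest on the structures optimised at B3LYP-D3(BJ)/def2-SVP. The reaction energies at B3LYP-D3(BJ)/def2-SVP are -44.8 kcal/mol (the hydrogen member) and -41.8 kcal/mol (the methyl member); the hydrogen member's reaction energy is the lower of the two, by 3.0 kcal/mol. Taken at ωB97M-V/def2-TZVP, the reaction energy is -52.9 kcal/mol in the hydrogen member's case and -50.2 kcal/mol in the methyl member's: the hydrogen member is lower in reaction energy by 2.7 kcal/mol. The methyl member's reaction energy less the hydrogen member's equals the energy of an exchange on paper, in which the methyl member's reaction runs forwards and the hydrogen member's backwards. Putting ωB97M-V/def2-TZVP in place of B3LYP-D3(BJ)/def2-SVP shifts the hydrogen member's reaction energy by -8.1 kcal/mol and the methyl member's by -8.4 kcal/mol; the difference between the two changes by 0.3 kcal/mol, from +3.0 kcal/mol to +2.7 kcal/mol. For this class the count runs over 1,131 pairs, which draw on 621 reactions: the median sizes are 7.4 kcal/mol for the shift of a reaction energy and 0.5 kcal/mol for the change of a difference; in eight pairs out of ten the change stays at 1.1 kcal/mol or less; ranking is possible at B3LYP-D3(BJ)/def2-SVP for 879 pairs: at ωB97M-V/def2-TZVP the ranking comes out the same in 798, opposite in none, too close to call in 81; this pair is part of that count. For one more pair from the class, the difference at B3LYP-D3(BJ)/def2-SVP is kept as the estimate at ωB97M-V/def2-TZVP, with 1.1 kcal/mol either way covering eight cases out of ten; of the 879 ranked pairs the ranking survives in 798; for a single reaction energy the median shift is 7.4 kcal/mol, two times the difference's 0.5 kcal/mol or more; whether either level is right in itself, these counts do not say. This pair: a change of 0.3 kcal/mol in the difference, within the 1.1 kcal/mol that covers eight pairs in ten; the hydrogen member stays the lower member, at B3LYP-D3(BJ)/def2-SVP and at ωB97M-V/def2-TZVP.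

How often such an estimate holds was counted on some computed cases of the class; for further cases it may hold less often.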